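In `Br[C:6]#[N+:7][O-:1]`, C6 carries a bromine atom and is triply bonded to N7, which bears the formal positive charge and holds O1, the atom with the formal negative charge. In `CC[C:4](C(F)F)=[O:3]`, C4 carries an ethyl group and a difluoromethyl group and is doubly bonded to O3. The product as drawn is `CC[C@:4]1(C(F)F)[O:1][N:7]=[C:6](Br)[O:3]1`, a five-membered ring of C4, O1, N7, C6 and O3, with the bromine atom on C6 and both alkyl groups on C4. Two new bonds close this ring, C6-O3 and O1-C4, while O3-C4 drops to a single bond and C6-N7 drops to a double bond. As drawn, from left to right, this step is a 1,3-dipolar cycloaddition of a nitrile oxide to a carbonyl group.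

How high is the barrier of this step? Does one saddle point keep one number when the kind of energy changes, and what becomes of that number when the level of theory or the surrounding medium changes? Here the level is ωB97M-V/def2-TZVP//B3LYP-D3(BJ)/def2-SVP in the gas phase, energies are told in electronic energy and a barrier is measured from the separated molecules, save where something else is named. For the saddle point of this step, the calculation gives a 9.3 kcal/mol barrier in electronic energy above the separated molecules at ωB97M-V/def2-TZVP//B3LYP-D3(BJ)/def2-SVP in the gas phase.

The next kind of energy brings a 10.1 kcal/mol barrier in electronic energy with zero-point energy above the separated molecules at ωB97M-V/def2-TZVP//B3LYP-D3(BJ)/def2-SVP in the gas phase. Enthalpy comes next, with a 9.1 kcal/mol barrier in enthalpy above the separated molecules at ωB97M-V/def2-TZVP//B3LYP-D3(BJ)/def2-SVP in the gas phase. Free energy then appears as a 22.9 kcal/mol barrier in free energy (harmonic, 1 atm) above the separated molecules at ωB97M-V/def2-TZVP//B3LYP-D3(BJ)/def2-SVP in the gas phase. The treatment of the low modes yields a 22.7 kcal/mol barrier in free energy (low modes after Grimme, 1 atm) above the separated molecules at ωB97M-V/def2-TZVP//B3LYP-D3(BJ)/def2-SVP in the gas phase. The standard state of a free energy for a dissolved species is a fixed reference concentration, which takes the place of the fixed reference pressure used for a gas. On that footing the harmonic treatment stands at a 21.0 kcal/mol barrier in free energy (harmonic, 1 M) above the separated molecules at ωB97M-V/def2-TZVP//B3LYP-D3(BJ)/def2-SVP in the gas phase. The treatment of the low modes on the same footing stands at a 20.8 kcal/mol barrier in free energy (low modes after Grimme, 1 M) above the separated molecules at ωB97M-V/def2-TZVP//B3LYP-D3(BJ)/def2-SVP in the gas phase.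

Which values do other levels of theory assign to the same structures? Keeping the structures of the saddle point and of the minima on both sides as B3LYP-D3(BJ)/def2-SVP gave them, the barrier in electronic energy above the separated molecules in the gas phase is 7.2 kcal/mol at B3LYP-D3(BJ)/def2-SVP, 11.0 kcal/mol at B3LYP/6-31G(d), 8.0 kcal/mol at PBE0-D3(BJ)/def2-SVP and 9.3 kcal/mol at ωB97M-V/def2-TZVP. The gaps to the level of the geometries come next. With B3LYP-D3(BJ)/def2-SVP as the reference, B3LYP/6-31G(d)//B3LYP-D3(BJ)/def2-SVP gives a barrier, counted from the separated molecules, that is 3.8 kcal/mol higher, in electronic energy in the gas phase. With B3LYP-D3(BJ)/def2-SVP as the reference, PBE0-D3(BJ)/def2-SVP//B3LYP-D3(BJ)/def2-SVP moves the barrier, counted from the separated molecules, by no more than 0.8 kcal/mol, in electronic energy in the gas phase: the two values count as about the same.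

The last variation places a continuum medium around the molecules. At B3LYP-D3(BJ)/def2-SVP, in electronic energy, a conductor-like polarizable continuum model of acetonitrile in place of the gas phase raises the barrier, counted from the separated molecules, by 2.1 kcal/mol. At B3LYP-D3(BJ)/def2-SVP, in electronic energy, the SMD (solvation model based on density) continuum model of acetonitrile in place of the gas phase raises the barrier, counted from the separated molecules, by 1.7 kcal/mol. A second solvent is treated in the same two ways. At B3LYP-D3(BJ)/def2-SVP, in electronic energy, a conductor-like polarizable continuum model of toluene in place of the gas phase raises the barrier, counted from the separated molecules, by 1.1 kcal/mol. At B3LYP-D3(BJ)/def2-SVP, in electronic energy, the SMD (solvation model based on density) continuum model of toluene in place of the gas phase raises the barrier, counted from the separated molecules, by 1.4 kcal/mol.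

Where does the step lead? The ring closure shows a reaction energy of -30.9 kcal/mol in electronic energy between the minima at the two ends of the path at B3LYP-D3(BJ)/def2-SVP in the gas phase. It also shows a reaction energy of -40.2 kcal/mol in electronic energy between the minima at the two ends of the path at ωB97M-V/def2-TZVP//B3LYP-D3(BJ)/def2-SVP in the gas phase.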